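I begin with what the forecaster had and what it lacked. It had the structures, the bonds that change, the level, the medium and the question. It had no number of the calculation. I put the same drawing in front of me and read it from left to right: `COC(=O)[C:3]#[N+:1][N-:6]C.C/[CH:4]=[CH:9]\CC#N>>COC(=O)[C:3]1=[N:1][N:6](C)[C@H:4](C)[C@@H:9]1CC#N`

As drawn, from left to right, this step is a 1,3-dipolar cycloaddition of a nitrile imine to an alkene.

Partner A is `C[N-:6][N+:1]#[C:3]C(=O)OC`, which bears N1, C3 and N6, and partner B is `C/[CH:4]=[CH:9]\CC#N`, which bears C4 and C9.

I read off the atoms. C3 carries the ester group and is triply bonded to N1. N1 is joined to N6, and N6 carries a methyl group. On the other side, C4 and C9 share a double bond. C4 carries a methyl group and C9 carries a cyanomethyl group. Two bonds form, C3-C9 and N6-C4. A five-membered ring closes, made of C3, N1, N6, C4 and C9. C9-C4 drops to a single bond. In the drawn product, C3 and N1 share a double bond.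

Now the forecaster's reasoning, step by step. It reasoned that the ester group would pull electron density from C3. That should make C3 the more electrophilic end of the dipole. The forecaster expected the methylated N6 to carry the nucleophilic character. It thought C4 would be the slightly richer alkene carbon. The cyanomethyl group on C9 was expected to withdraw inductively. The forecaster reasoned that the carbon end would be the more reactive terminus. It expected carbon-carbon bond formation to run ahead, so C3-C9 should be the shorter of the two distances at the transition state. N6-C4 was expected to trail it.

The barrier came next. A reactive dipole should keep it down. The ester should help by lowering the acceptor level of the dipole. An unactivated and weakly polarized alkene should push the other way. Disubstitution might add some cost too. The forecaster reasoned that the weakly bound complex must first be loosened. The forecaster inferred its figure for the barrier from all this.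

Then the look of the transition state. The forecaster pictured forming bonds that would still be long and an alkene only modestly pyramidalized. It reasoned that the large energy release of ring closure would keep the transition state away from the product. An early transition state was the expected result.

Now I go through the calculation, one item at a time. I take the new carbon-carbon bond. The optimised saddle point has a C3-C9 distance of 2.29 Å at the transition state.

The forecast of 2.20 Å for C3-C9 is 0.09 Å shorter than the calculated value and counts as a hit.

Next comes a C3-C9 distance of 1.52 Å at the product end of the path.

Now the second new bond, the one from the methylated nitrogen. The saddle point has an N6-C4 distance of 2.56 Å at the transition state. On the nitrogen side, the forecast of 2.45 Å for N6-C4 is 0.11 Å shorter than the calculated value and counts as a hit. The path ends with an N6-C4 distance of 1.48 Å at the product end of the path.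

I move from distances to the bonds themselves. Charges are IAO charges and bond orders are Wiberg bond orders in the IAO basis, at B3LYP-D3(BJ)/def2-SVP. The saddle point has C3-C9 with a bond order of 0.23 at the transition state, beside N6-C4 with a bond order of 0.16. The bonds already present in the partners stand at C3-N1 with a bond order of 1.98, C9-C4 with a bond order of 1.69 and N6-N1 with a bond order of 1.54. C3-C9 stands at 23% of its change in bond order, and N6-C4 stands at 16% of its change in bond order. The two forming bonds have made 20% of their change in bond order on average. I also note a synchronicity of 0.83 at the transition state.

The blind forecast that the transition state would be early holds: this is an early transition state.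

Turning to the whole path, along the path the bonds change in one stage.

Energies are next. The setting, unless another is named: electronic energy, ωB97M-V/def2-TZVP//B3LYP-D3(BJ)/def2-SVP, the gas phase, with a barrier measured from the complex of the two partners.

I start with the orbitals of the partners. The calculation places the HOMO of partner A at -6.5 eV at B3LYP-D3(BJ)/def2-SVP and the LUMO of partner A at -1.3 eV at B3LYP-D3(BJ)/def2-SVP. Beside them stand the HOMO of partner B at -7.4 eV at B3LYP-D3(BJ)/def2-SVP and the LUMO of partner B at -0.2 eV at B3LYP-D3(BJ)/def2-SVP. Across the pair I note a gap of 6.3 eV from the HOMO of partner A to the LUMO of partner B at B3LYP-D3(BJ)/def2-SVP and a gap of 6.1 eV from the HOMO of partner B to the LUMO of partner A at B3LYP-D3(BJ)/def2-SVP.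

What does it cost to reach the saddle geometry? The electronic distortion energy of partner A at B3LYP-D3(BJ)/def2-SVP in the gas phase, 12.0 kcal/mol, is larger than that of partner B, 3.7 kcal/mol. Against that stands an electronic interaction energy of -15.9 kcal/mol between the two distorted partners at the transition state at B3LYP-D3(BJ)/def2-SVP in the gas phase.

Then the whole step. From end to end I get a reaction energy that comes to -64.5 kcal/mol between the minima at the two ends of the path, in electronic energy at ωB97M-V/def2-TZVP//B3LYP-D3(BJ)/def2-SVP in the gas phase.

One item remains, the climb itself. The calculation gives a barrier that comes to 14.8 kcal/mol above the complex of the two partners, in electronic energy at ωB97M-V/def2-TZVP//B3LYP-D3(BJ)/def2-SVP in the gas phase.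

The blind forecast of 14.0 kcal/mol for the barrier in electronic energy above the complex of the two partners at ωB97M-V/def2-TZVP//B3LYP-D3(BJ)/def2-SVP in the gas phase lies 0.8 kcal/mol under the calculated value and counts as a hit.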